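Follow this anion along its reaction path and state the height of the barrier and the place of the transition state.

At the reactant end of the path stands `CC(C)C[C@@H:3]([C:5](=[O:7])[O-:9])[N+:8]([O-])=[O:2]`, in which C3 carries one hydrogen, a branched alkyl chain, the carboxylate carbon C5 and the nitro nitrogen N8. C5 bears O7 and O9, with the negative charge of the carboxylate drawn on O9. N8 bears a formal positive charge, O2 is double-bonded to it, and a second oxygen on N8 carries a negative charge. All of these bonds stand here as drawn.

The whole step is drawn as `CC(C)C[C@@H:3]([C:5](=[O:7])[O-:9])[N+:8]([O-])=[O:2]>>CC(C)C/[CH:3]=[N+:8](\[O-])[O-:2].[C:5](=[O:7])=[O:9]`. As drawn, from left to right, this step is a loss of carbon dioxide from a nitroacetate anion. One species stands on the left of the arrow and two on the right. C5-C3 breaks. Across the drawing, C3-N8 rises to a double bond, N8-O2 drops to a single bond, and O9-C5 rises to a double bond. C5 leaves with O7 and O9 as carbon dioxide, and C3 stays on N8, whose two oxygens both carry a negative charge. The chain and the hydrogen on C3 are drawn alike on both sides of the arrow, and the stereocentre at C3 of the reactant is gone in the product, where C3 is double-bonded to N8.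

Along the path the bonds change in one stage. The bond to follow along the path is C5-C3. The setting, unless another is named: electronic energy, B3LYP-D3(BJ)/ma-def2-SVP (with p functions on hydrogen), a conductor-like polarizable continuum model of water, with a barrier measured from the minimum at the reactant end of the path; the geometries were optimised in that medium too. Bond orders are Wiberg bond orders in the IAO basis.

By what point of the path has C5-C3 made half of its change? C5-C3 has made half of its change by 45% of the stretch of the path in which the bonds change. Take C5-C3 on the climb: once 51% of the stretch of the path in which the bonds change lies behind, the electronic energy at B3LYP-D3(BJ)/ma-def2-SVP (with p functions on hydrogen) in a conductor-like polarizable continuum model of water has come to 13.0 kcal/mol above the minimum at the reactant end of the path; C5-C3 measures 2.14 Å (bond order 0.36).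

Where does the transition state lie? The transition state is reached at 67% of the stretch of the path in which the bonds change. How high does the energy stand at that saddle point? The calculation gives a 14.0 kcal/mol barrier in electronic energy above the minimum at the reactant end of the path at B3LYP-D3(BJ)/ma-def2-SVP (with p functions on hydrogen) in a conductor-like polarizable continuum model of water. Beside it stands a 17.3 kcal/mol barrier in electronic energy above the minimum at the reactant end of the path at ωB97M-V/def2-TZVP//B3LYP-D3(BJ)/ma-def2-SVP (with p functions on hydrogen) in a conductor-like polarizable continuum model of water. How far has the bond change come at that point? Judged by how far the bond change has come at the transition state, 75% (under 40% early, over 60% late), the transition state is late; the per cent of the stretch says where it lies on the way, which is another measure.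

On the descent, look again at C5-C3: once 98% of the stretch of the path in which the bonds change lies behind, the electronic energy at B3LYP-D3(BJ)/ma-def2-SVP (with p functions on hydrogen) in a conductor-like polarizable continuum model of water has come to 11.9 kcal/mol above the minimum at the reactant end of the path; C5-C3 measures 2.60 Å (bond order 0.05). At 98% of that stretch the path is not yet at its end: the energy there lies 2.6 kcal/mol above the minimum at the product end of the path. In the calculation the step carries a 9.3 kcal/mol reaction energy in electronic energy between the minima at the two ends of the path at B3LYP-D3(BJ)/ma-def2-SVP (with p functions on hydrogen) in a conductor-like polarizable continuum model of water.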